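Two groups sit on the reacting chain in `c1cncc(/[C:5]([CH:3]=[CH2:9])=[CH:8]/[CH:7]=[CH:4]\[CH3:2])c1>>c1cncc([C:5](=[CH:3]/[CH3:9])/[CH:8]=[CH:7]\[CH:4]=[CH2:2])c1`: a pyridine ring on C5 and a methyl group, C2, at one end.

As drawn, from left to right, this step is a [1,7]-sigmatropic hydrogen shift.

The reactant is an open chain of seven carbons, running C2, C4, C7, C8, C5, C3, C9, with the pyridine ring as its one substituent. The ring is joined through a carbon that has one ring carbon between it and the nitrogen. The chain carries three double bonds: one between C4 and C7, one between C8 and C5, and one between C3 and C9. C3 and C9 make up a vinyl group on C5, so C5 bears the ring, the vinyl group and the double bond to C8, and it has no hydrogen. C2 bears three hydrogens, H2 among them, and C9 is a methylene end with two. C3, C4, C7 and C8 bear one hydrogen each. The double bond between C4 and C7 is drawn cis, with C8 and C2 on the same side. On the double bond between C5 and C8, C3 and C7 are drawn on the same side.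

One bond forms and one breaks: H2-C9 forms and H2-C2 breaks. C2-C4, C7-C8 and C5-C3 each rise to a double bond. C4-C7, C8-C5 and C3-C9 each drop to a single bond. The bonds of the pyridine ring stay as drawn.

New in the product are a methyl group at C9 and a methylene end at C2, while C5 bears the ring, a single bond to C8 and a double bond to C3.

In this class one molecule passes through the saddle point; level, geometries and harmonic frequencies: B3LYP-D3(BJ)/def2-SVP, gas phase; both barriers count from the reactant at its lowest located minimum.

Vibrations keep half a quantum each even at absolute zero: the zero-point energy; its change on the way to the saddle point goes into the barrier.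

A correction of -2.3 kcal/mol leads from 21.6 kcal/mol in electronic energy to 19.3 kcal/mol with zero-point energy.

333 reactions of the class are counted: their median correction is -2.6 kcal/mol, and four of five run from -3.0 kcal/mol to -2.2 kcal/mol.

A margin of 0.4 kcal/mol around the electronic barrier less 2.6 kcal/mol took in at least four in five of these reactions: keep it for a further reaction.

For this reaction the median correction gives 19.0 kcal/mol, the computed barrier 19.3 kcal/mol: a gap of 0.3 kcal/mol, inside the margin.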